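The bonds to be made and broken are read from the labels of `C[C:7]#[N+:2][C-:1](F)[CH:6]=[CH2:9]>>C[C:7]1=[N:2][C:1](F)=[CH:6][CH2:9]1`. As drawn, from left to right, this step is a 1,5-electrocyclisation of a C-vinyl nitrile ylide. The one new bond is C7-C9, and no bond between two labelled atoms is gone from the product side. C1-C6 rises to a double bond, and C6-C9 drops to a single bond. The reactant, `[CH2:9]=[CH:6][C-:1](F)[N+:2]#[C:7]C`, is an open chain with a formal positive charge on N2, a formal negative charge on C1 and a carbon-nitrogen triple bond. The product, `C[C:7]1=[N:2][C:1](F)=[CH:6][CH2:9]1`, is a five-membered ring with no formal charges, and the carbon-nitrogen triple bond of the reactant appears in it as a carbon-nitrogen double bond. C7, one end of the new bond, bears a methyl group. C9, the other end, is the terminal methylene of the vinyl group in the reactant and a ring methylene in the product. C1, which carries that vinyl group in the reactant, also bears the fluorine atom. For both reaction energies the reactant side's energy is taken off the product side's: a difference between the reactant and the product, each at its lowest located minimum; in this class one molecule becomes another; energies, geometries and harmonic frequencies alike come from B3LYP-D3(BJ)/def2-SVP, gas phase. This step's reaction energy is -45.0 kcal/mol in electronic energy and -42.9 kcal/mol with zero-point energy: a correction of +2.1 kcal/mol. Every vibration keeps some energy even at absolute zero, its zero-point energy; as many molecules leave as entered, and what changes is how stiff the vibrations are. Whatever the class, over 14,077 computed steps in which one molecule becomes another, the largest with 26 non-hydrogen atoms, the median correction is 0.0 kcal/mol, four in five from -0.9 kcal/mol to +1.8 kcal/mol; so a step of no known class is estimated by its electronic reaction energy unchanged, with 1.8 kcal/mol as the margin. Set apart as this class, 99 counted steps show a median correction of +1.9 kcal/mol, with +1.6 kcal/mol to +2.1 kcal/mol for four in five; this step's own correction lies at the upper end of that range. For a further step of the class: add 1.9 kcal/mol to its electronic reaction energy to obtain the one with zero-point energy; margin 0.3 kcal/mol, as far as that range reaches from the median; the margins told here describe the correction's spread, not the reaction energy's accuracy. This step by the coarser rule: -45.0 kcal/mol unchanged, against -42.9 kcal/mol from the calculation, a gap of 2.1 kcal/mol, outside that rule's margin of 1.8 kcal/mol. With the class known, -45.0 kcal/mol plus 1.9 kcal/mol comes to -43.1 kcal/mol, which leaves 0.2 kcal/mol to the computed -42.9 kcal/mol, inside the class's margin of 0.3 kcal/mol; here the class's rule comes nearer. B3LYP-D3(BJ)/def2-SVP puts this step's electronic reaction energy too high: on the same geometries ωB97M-V/def2-TZVP gives -53.9 kcal/mol.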